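`O=[C:5]1[CH2:7][C@:4](c2ccoc2)(C(F)(F)F)[O:1]1`

Four bonds are in question, C7-C5, C4-O1, C7-C4 and O1-C5, in `O=[C:5]1[CH2:7][C@:4](c2ccoc2)(C(F)(F)F)[O:1]1>>O=[C:5]=[O:1].FC(F)(F)[C:4](c1ccoc1)=[CH2:7]`. As drawn, from left to right, this step is a loss of carbon dioxide from a beta-lactone ([2+2] cycloreversion to an alkene).

What does the reactant hold? It has a four-membered ring of C5, C7, C4 and O1. C5 is a carbonyl carbon, with a double bond to an oxygen outside the ring and single bonds to O1 and C7. C7 is a methylene carbon that bears two hydrogens and stands between C5 and C4. C4 bears no hydrogen: its four substituents are O1, C7, a trifluoromethyl group and a furan ring, and the drawing gives it a defined configuration.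

What is the furan ring attached by? The ring has five atoms, four carbons and one oxygen, and it is bonded to C4 through a carbon that is not next to that oxygen. Neither this ring nor the trifluoromethyl group has a bond that changes in the drawn reaction.

Which bonds are lost? C7-C5 breaks and C4-O1 breaks. These two stand on opposite sides of the four-membered ring, so the ring comes apart into two molecules. No hydrogen moves.

What is new on the product side? C7-C4 rises to a double bond, and O1-C5 rises to a double bond. One product is carbon dioxide, in which C5 bears O1 and the old carbonyl oxygen. The other is an alkene with C7 as its methylene end and with C4 bearing the furan ring and the trifluoromethyl group; C4 is no longer a stereocentre.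

Barriers from the reactant at its lowest located minimum, in electronic energy, in the gas phase, on geometries optimised at B3LYP-D3(BJ)/def2-SVP.

At B3LYP/def2-SVP this step's barrier is 34.5 kcal/mol, at B3LYP-D3(BJ)/def2-SVP 33.7 kcal/mol: a move by -0.8 kcal/mol. Over 166 steps of the class, computed alike, that change has a median of -0.8 kcal/mol; its middle eight tenths run from -1.3 kcal/mol to -0.5 kcal/mol: this step lies inside that span. For a next step of this class computed alike: add the class's median to the barrier at B3LYP/def2-SVP and allow for 0.5 kcal/mol: so near the sum came to the barrier at B3LYP-D3(BJ)/def2-SVP in eight of ten or more of these steps. For this step too the sum came within the allowance: 33.7 kcal/mol, 0.0 kcal/mol from its barrier at B3LYP-D3(BJ)/def2-SVP. With the geometries unchanged, a better level, ωB97M-V/def2-TZVP, gives this step a barrier of 41.8 kcal/mol.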